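Which bonds change in the step `C[Si](C)(C)O/[CH:2]=[CH:3]/[CH:9]=[CH:5]\[CH:8]=[CH2:7]>>C[Si](C)(C)O[C@H:2]1[CH2:7][CH:8]=[CH:5][CH:9]=[CH:3]1`, and how high is its barrier?

The step drawn here, read from left to right, is a 6 pi electrocyclic ring closure.

C7-C2 has to be made: it joins the two ends of the chain and is the one bond that forms. Five further bonds change order. C7-C8 drops to a single bond. C5-C9 drops to a single bond. C3-C2 drops to a single bond. C8-C5 rises to a double bond. C9-C3 rises to a double bond.

The reactant is an open chain of six carbon atoms, running C2, C3, C9, C5, C8, C7, with three double bonds separated by two single bonds. C7 is the terminal methylene carbon and bears two hydrogens. C2, at the other end, bears one hydrogen and the oxygen of a trimethylsilyl ether, which makes this end of the chain a silyl enol ether. C3, C9, C5 and C8 each bear one hydrogen, and the chain carries no other substituent. The silicon atom carries three methyl groups, and its bond to oxygen appears unchanged on both sides of the arrow. As drawn, the C3-C2 double bond has the oxygen and C9 trans, and the C9-C5 double bond has C3 and C8 cis.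

The product is a cyclohexadiene with a new six-membered carbon ring, closed by C7-C2. C7 is now a ring methylene, and C2 is a saturated ring carbon that bears one hydrogen and the trimethylsilyloxy group, drawn as a stereocentre.

Barriers from the reactant at its lowest located minimum, in electronic energy, in the gas phase, on geometries optimised at B3LYP-D3(BJ)/def2-SVP.

At M06-2X/def2-TZVP this step's barrier is 27.2 kcal/mol, at ωB97M-V/def2-TZVP 27.0 kcal/mol: a move by -0.2 kcal/mol.

Over 171 steps of the class, computed alike, that change has a median of -0.4 kcal/mol; its middle eight tenths run from -1.0 kcal/mol to +0.2 kcal/mol: this step lies inside that span.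

The class's median move, -0.4 kcal/mol, is small: what counts on a next step of this class computed alike is the allowance: the barrier at M06-2X/def2-TZVP with the median added came within 0.6 kcal/mol of the barrier at ωB97M-V/def2-TZVP in eight of ten or more of these steps.

Tried on this step: 26.8 kcal/mol expected, 27.0 kcal/mol found at ωB97M-V/def2-TZVP: off by 0.2 kcal/mol, inside the allowance.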